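As drawn, `[H]/[N:2]=[CH:3]/[O:7][CH:1](C)O>>C[CH:1](O)[NH:2][CH:3]=[O:7]` puts a methyl group, a hydroxyl group and a hydrogen on C1, and O7 is the link from that carbon to the rest of the molecule. A carbon-nitrogen bond forms, a carbon-oxygen bond breaks, a carbon-oxygen single bond becomes a double bond and a carbon-nitrogen double bond becomes a single bond: this step and the other members of its class, steps that start from one molecule, taken from two public data sets and computed anew, share this pattern of bonds. Of a structure only the changing bonds, and which of them have an atom in common, decide on membership; 9 non-hydrogen atoms is the largest member's size.

Note to self, going through the reactant: it is one open-chain molecule, an imidate whose oxygen carries the hydroxyethyl group. C1 has two oxygens on it, O7 and the hydroxyl oxygen. C3 bears a hydrogen, a double bond to N2 and a single bond to O7. N2 has one hydrogen and C3 as its only heavy neighbour. So N2 and O7 both stand on C3, one atom apart, with C1 on the oxygen side and nothing but hydrogen on the nitrogen side. Now the changes, with labels attached: C1-O7 breaks and C1-N2 forms, C3-O7 rises to a double bond, and C3-N2 drops to a single bond. All four bonds run among the same four atoms, C1, N2, C3 and O7; at the saddle point these reacting atoms form a ring of four atoms. What is new in the product is an amide unit: C3 now bears a carbonyl oxygen, and N2 bears C1, C3 and a hydrogen, which leaves C1 with one oxygen, the hydroxyl one, and a nitrogen.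

Electronic energies in the gas phase, barriers from the minimum at the reactant end of the path; both levels on geometries from B3LYP-D3(BJ)/def2-SVP. From M06-2X/def2-TZVP to ωB97M-V/def2-TZVP this step's barrier goes from 49.2 kcal/mol to 45.6 kcal/mol: by -3.6 kcal/mol. Its class, 50 steps computed alike, has a median of -2.9 kcal/mol for that change, with eight of ten from -4.6 kcal/mol to -2.2 kcal/mol: this step lies inside that span. What to allow for on a next step of this class computed alike: 1.7 kcal/mol around the barrier at M06-2X/def2-TZVP with the class's median added, as in eight of ten or more of these steps. Two distances for this step: 3.6 kcal/mol between its barriers at M06-2X/def2-TZVP and at ωB97M-V/def2-TZVP as they stand, 0.7 kcal/mol once the median is added (46.3 kcal/mol): the latter is within the allowance. This step belongs to the 50 steps counted.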